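The starting molecule is a primary amide whose carbonyl carbon hangs on a methyl-bearing carbon, and that carbon is joined in turn to a methoxy-substituted vinyl group with a terminal methylene end. The whole step as drawn is `CO[C:4](=[CH2:6])[CH:9](C)[C:5](=O)[NH2:1]>>CO/[C:4]([CH3:6])=[CH:9]\C.O=[C:5]=[NH:1]`. An enol ether and isocyanic acid come out of it: C6-H1 forms, while N1-H1 and C9-C5 break. The reacting atoms form a ring of six atoms at the transition state.

As for the enol ether and the isocyanic acid, where the path ends, the product molecules lie side by side in one complex.

Reactant end of the path, transition state, product end: in that order, the Wiberg orders (IAO basis, at B3LYP-D3(BJ)/def2-SVP) of the bonds that change: C6-H1 0.01, 0.65, 0.94; N1-H1 0.90, 0.22, 0.00; C9-C5 0.92, 0.64, 0.00; C5-N1 1.23, 1.57, 1.96; C9-C4 0.99, 1.20, 1.80; C4-C6 1.79, 1.17, 1.03.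

N1-H1 is the bond of the amide nitrogen to the hydrogen that ends up on the methylene carbon, and C9-C5 links the methyl-bearing carbon to the carbonyl carbon. In the calculation, at the transition state N1-H1, which breaks, has gone through 75% of its change in bond order, the most among the bonds that form or break, and C9-C5, which breaks, through 31%, the least.

The synchronicity at the transition state is 0.76: it is counted only over the bonds that form or break (C6-H1, N1-H1 and C9-C5), not over those that only change their order, and 1 would mean that all of them have gone through the same share of their change in bond order.

In e, and once more in the order reactant end of the path, transition state, product end, the named atoms bear these IAO charges, at B3LYP-D3(BJ)/def2-SVP: H1 0.27, 0.23, 0.14; N1 -0.49, -0.60, -0.49; C5 0.43, 0.41, 0.53; C9 -0.15, -0.18, -0.20; C4 0.21, 0.36, 0.18; C6 -0.43, -0.47, -0.40.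

C4 is the vinyl carbon that carries the methoxy group and stands between the methylene end and the methyl-bearing carbon; N1 is the amide nitrogen, which stays on the carbonyl carbon in isocyanic acid. For these two atoms, C4 is more positive at the transition state than at either end of the path: by 0.15 e than at the reactant end, by 0.18 e than at the product end; N1 is more negative at the transition state than at either end of the path: by 0.11 e than at the reactant end, by 0.11 e than at the product end.

Signs left aside, there is more charge on the named atoms at the transition state than at the reactant end of the path or at the product end.

The Wiberg orders of an atom's own changing bonds, summed at the reactant end of the path, then at the transition state, then at the product end: C4 (C9-C4 and C4-C6): 2.78, 2.37, 2.83, with its lowest value at the transition state; N1 (N1-H1 and C5-N1): 2.13, 1.79, 1.96, with its lowest value at the transition state.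

Of every 100 labelled carbon and hydrogen atoms, in the steps computed for this set as this one was, that have two or more changing bonds and are more positive at the transition state than at either end of the path, the sum of these bonds' orders is lowest at the transition state, by 0.10 or more against both ends, in 84, neither lowest nor highest by that much in 15, and highest in 1; C4 is one of the 84 with the lowest sum at the transition state.

For the passage of H1 from the amide nitrogen to the methylene carbon and the parting of C9-C5 in the same step, the calculation gives a 47.5 kcal/mol barrier in electronic energy above the minimum at the reactant end of the path at ωB97M-V/def2-TZVP//B3LYP-D3(BJ)/def2-SVP in the gas phase.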